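Each carbon of the triple bond in `C[C:7]#[C:9]C` carries one methyl group. The boron of `CCO[BH:4]OCC` carries two ethoxy groups, bound through oxygen, and one hydrogen, H4, and those three bonds are all it has. The step as drawn is `C[C:7]#[C:9]C.CCO[BH:4]OCC>>CCO[B:4](OCC)/[C:7](C)=[CH:9]/C`. The step drawn here, read from left to right, is a hydroboration of an alkyne by a free monomeric borane, boron and hydrogen adding to one side over four centres.

Two bonds form and one breaks. B4 bonds to C7, the new bond C7-B4. B4-H4 breaks, and H4 bonds to the other alkyne carbon, the new bond C9-H4. The alkyne has the same group on both carbons, so the labels C7 and C9 mark one of two identical choices for boron. The link C7-C9 is a triple bond in the alkyne and a double bond in the product. In the product C7 bears boron and a methyl group, C9 bears the former H4 and a methyl group, and the two methyl groups stand cis across the double bond as drawn.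

Barriers from the separated molecules, in electronic energy, in the gas phase, on geometries optimised at B3LYP-D3(BJ)/def2-SVP. The barrier of this step: 31.0 kcal/mol at B3LYP-D3(BJ)/def2-SVP; 36.4 kcal/mol at B3LYP-D3(BJ)/def2-TZVP; the move, +5.4 kcal/mol. Of its class 67 steps are computed alike: for them that move has a median of +4.1 kcal/mol, and eight of ten lie between +3.5 kcal/mol and +5.6 kcal/mol: this step lies inside that span. What to allow for on a next step of this class computed alike: 1.5 kcal/mol around the barrier at B3LYP-D3(BJ)/def2-SVP with the class's median added, as in eight of ten or more of these steps. With nothing added this step's barriers at B3LYP-D3(BJ)/def2-SVP and at B3LYP-D3(BJ)/def2-TZVP lie 5.4 kcal/mol apart; with the median added the sum reads 35.1 kcal/mol and misses by 1.3 kcal/mol: within the allowance. The 67 steps counted include this step.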